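The question is to locate the transition state on the path of the step below and to say in what order its bonds change.

The step as drawn is `C[Se:9]c1cccc(F)c1.FC(F)(F)[C:3](=[O:1])[O:8][OH:7]>>C[Se@:9](c1cccc(F)c1)=[O:7].FC(F)(F)[C:3]([OH:1])=[O:8]`. As drawn, from left to right, this step is an oxidation of a selenide to the selenoxide by a peracid.

Start at the reactant end of the path, where the two molecules stand as drawn. One partner, `C[Se:9]c1cccc(F)c1`, has Se9 bonded to two carbon atoms: the carbon of a methyl group and a carbon of a benzene ring that also bears a fluorine atom. Se9 carries no oxygen atom here. The other partner, `FC(F)(F)[C:3](=[O:1])[O:8][OH:7]`, has a carbonyl carbon, C3, that bears a trifluoromethyl group. C3 is doubly bonded to O1 and singly bonded to O8. O8 is bonded to O7, and O7 carries H7, so the atoms O1, C3, O8, O7 and H7 form one chain.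

Now read the right-hand side. In `C[Se@:9](c1cccc(F)c1)=[O:7]`, Se9 bears O7 in addition to its two carbon groups. In `FC(F)(F)[C:3]([OH:1])=[O:8]`, the former H7 is bonded to O1, and O8 is the doubly bonded oxygen. Setting the two sides against each other gives the changes. Two bonds form: Se9-O7 and H7-O1. Two bonds break: O7-O8 and O7-H7. C3-O1 drops to a single bond, and O8-C3 rises to a double bond. So O7 passes from the peracid to Se9, and H7 passes from O7 to O1.

Two conventions come in here. What follows is electronic energy at B3LYP-D3(BJ)/def2-SVP in the gas phase, with each barrier counted from the complex of the two partners, wherever nothing else is named. Bond orders are Wiberg bond orders in the IAO basis.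

Where does the transition state lie? The transition state is reached at 19% of the stretch of the path in which the bonds change. The saddle point stands at a 7.5 kcal/mol barrier above the complex of the two partners, in electronic energy at B3LYP-D3(BJ)/def2-SVP in the gas phase. Beside it the calculation places a 12.7 kcal/mol barrier above the complex of the two partners, in electronic energy at ωB97M-V/def2-TZVP//B3LYP-D3(BJ)/def2-SVP in the gas phase. How far have the forming and breaking bonds come there? The four forming and breaking bonds have made 16% of their change in bond order at the transition state, on average: by that measure (under 40% early, over 60% late) it is early; where it lies on the way, in per cent of the stretch, is another measure. The path runs in one stage.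

Next, look at O7 and its distances to Se9, O8 and H7, and at the distance from H7 to O1. 49% of the way along the stretch of the path in which the bonds change, the electronic energy at B3LYP-D3(BJ)/def2-SVP in the gas phase lies 2.4 kcal/mol above the complex of the two partners; Se9-O7 measures 2.10 Å (bond order 0.66), H7-O1 measures 1.84 Å (0.10), O7-H7 measures 1.00 Å (0.75), O7-O8 measures 2.03 Å (0.29).

Do the bonds change together or one after the other? Along the path O7-H7 lags behind O7-O8, and along the path H7-O1 lags behind Se9-O7. Along the path H7-O1 and O7-H7 change together. At Se9 and O8, O7-O8 is half changed at 32% of the stretch of the path in which the bonds change, and Se9-O7 is half changed at 42% of that stretch. At H7, H7-O1 is half changed at 92% of that stretch, and O7-H7 is half changed at 94% of that stretch.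

Now look at H7 and its distances to O7 and O1. 100% of the way along the stretch of the path in which the bonds change, the electronic energy at B3LYP-D3(BJ)/def2-SVP in the gas phase lies 20.1 kcal/mol below the complex of the two partners; Se9-O7 measures 1.74 Å (bond order 1.06), H7-O1 measures 1.15 Å (0.56), O7-H7 measures 1.42 Å (0.29), O7-O8 measures 2.45 Å (0.02).

From the point at 100% of that stretch the energy has 21.5 kcal/mol yet to fall to the minimum at the product end of the path. For the step the calculation gives a reaction energy that comes to -41.6 kcal/mol between the minima at the two ends of the path, in electronic energy at B3LYP-D3(BJ)/def2-SVP in the gas phase.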